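On the board we have the drawn structures: `c1(C#N)ccc(c(c1)F)[C@H]1CCC[CH2:7][c:6]2n1cnc2.C1(=O)c2c(cccc2)C([N:3]1[O:9])=O>>[c:6]12n([C@@H](c3c(cc(C#N)cc3)F)CCC[CH:7]1)cnc2.c1c2C([N:3]([OH:9])C(c2ccc1)=O)=O`. On the left stands the substrate, an imidazole fused to a seven-membered ring, and that ring carries an aryl group with a cyano group and a fluorine. C7 is a ring carbon joined to C6 of the imidazole, and it bears H7. Beside the substrate we have the phthalimide oxyl, with its unpaired electron on O9. That oxygen is bonded to N3, and N3 bears the two carbonyl groups. On the right, the former H7 sits on O9 and C7 carries the unpaired electron. So C7-H7 breaks and H7-O9 forms. The reaction is a hydrogen atom transfer to the phthalimide N-oxyl radical.

Before we look at any number, let us follow a forecaster's reasoning. The forecaster saw the drawings, the bonds that change, the method and what was asked, and no number. The forecaster reasoned that the bond from C7 to H7 should be weakened because the radical at C7 would be delocalised into the imidazole pi system. The forecaster thought that the flexible ring might hold the breaking bond out of perfect alignment, so only part of this benefit should be felt at the transition state. The forecaster argued that the two acyl groups should make the oxyl electrophilic, and that its oxygen should pair well with the carbon bound to the imidazole. It reasoned that the attraction between the bound partners should add to the intrinsic barrier, and that this attraction should be partly lost at the ordered transition state. From these points the forecaster concluded on one figure for the barrier. The forecaster pictured the hydrogen almost evenly placed between carbon and oxygen. The forecaster expected the oxygen-hydrogen distance to be the shorter of the two because that bond is intrinsically shorter. From that picture it inferred one length for each bond.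

Now we turn to the calculation: gas-phase electronic energy is meant, counted from the complex of the two partners. OrbMol v2 (a neural network potential) gave both energies and geometries. The potential was built to copy ωB97M-V with def2-TZVPD. A small network taught on like steps at the potential's target DFT level adjusted the electronic energies and left the geometries unchanged. We write up a reaction energy that comes to 4.6 kcal/mol from one end of the path to the other, where the products stay together as one complex. The calculation shows a barrier of 19.0 kcal/mol, and the blind guess of 12.0 kcal/mol for the barrier proved 7.0 kcal/mol too low. Just one starting conformer and arrangement of the partners was followed.

Then we set the geometries side by side. For C7-C6 the three pictures show C7-C6 of length 1.49 Å at the reactant end, C7-C6 measuring 1.44 Å in the transition state and C7-C6 measuring 1.39 Å at the path's product end. The same three pictures give an N3-O9 length of 1.25 Å at the reactant end, N3-O9 measuring 1.32 Å in the transition state and N3-O9 measuring 1.36 Å at the path's end. On the carbon side of the transferring hydrogen, the reactant has C7-H7 of length 1.09 Å in the path's first minimum, and the saddle point has a C7-H7 distance of 1.28 Å in the transition state. The guess of 1.31 Å for C7-H7 turned out 0.03 Å too long. On the oxygen side, the product has H7-O9 at 0.98 Å at the path's product end, and the saddle point has an H7-O9 distance of 1.29 Å at the saddle. The forecast of 1.21 Å for H7-O9 ended up 0.08 Å too short. The electronic energies contain no zero-point energy, and a hydrogen moves in this step.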